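`CC[N+:4](=[CH2:7])[O-:3].Fc1cc(F)cc([C:8]#[N:1])c1>>CC[N:4]1[CH2:7][N:1]=[C:8](c2cc(F)cc(F)c2)[O:3]1`

`CC[N+:4](=[CH2:7])[O-:3].c1coc([C:8]#[N:1])n1>>CC[N:4]1[CH2:7][N:1]=[C:8](c2ncco2)[O:3]1`

Read from left to right, both reactions drawn here are of one class: each is a 1,3-dipolar cycloaddition of a nitrone to a cyano group.

The single change between the two structures is the group on C8: a 3,5-difluorophenyl ring in the 3,5-difluorophenyl member, an oxazol-2-yl ring in the oxazol-2-yl member. The other reactant is one and the same nitrone in both. Its N4 carries an ethyl group, is doubly bonded to the methylene carbon C7 and singly bonded to O3, with a formal positive charge on N4 and a formal negative charge on O3. The partner in each member is a nitrile, whose cyano group joins C8 to N1 by a triple bond. Two bonds form in both reactions, C7-N1 and O3-C8, and no bond is drawn as breaking. C7-N4 drops to a single bond, and N1-C8 drops to a double bond. C8 is an atom that gains a bond, and the changed group stands directly on it. In the 3,5-difluorophenyl member, C8 is attached to a benzene ring whose two fluorine atoms stand meta to that attachment. In the oxazol-2-yl member, C8 is attached to the ring carbon lying between the oxygen and the nitrogen of a five-membered oxazole ring. Each product is a neutral five-membered ring of O3, N4, C7, N1 and C8, with the ethyl group on N4, the methylene C7 between N4 and N1, and the changed group on C8.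

Each structure is the one optimised in the gas phase, with the solvent model added by a single-point calculation; the barriers are given in electronic energy, all of them at B3LYP-D3(BJ)/def2-SVP; the two barriers have the same kind of zero: the separated molecules; two barriers that lie 1.0 kcal/mol or less apart count as too close to call.

In the gas phase the barrier is 6.9 kcal/mol for the 3,5-difluorophenyl member and 7.6 kcal/mol for the oxazol-2-yl member; with 0.7 kcal/mol between the two, the barriers are too close to call.

The barriers in a conductor-like polarizable continuum model of acetonitrile are 11.6 kcal/mol for the 3,5-difluorophenyl member and 9.4 kcal/mol for the oxazol-2-yl member; between the two lies a gap of 2.2 kcal/mol, the oxazol-2-yl member being the lower.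

Between the gas phase and the conductor-like model of acetonitrile the two barriers move by +4.7 kcal/mol (the 3,5-difluorophenyl member) and +1.8 kcal/mol (the oxazol-2-yl member): the gap (the oxazol-2-yl member's barrier less the 3,5-difluorophenyl member's) goes from +0.7 kcal/mol to -2.2 kcal/mol and so moves by 2.9 kcal/mol.

Across 36 counted pairs of 31 reactions in this class, the median size of a barrier's move is 4.1 kcal/mol, that of a gap's move 1.1 kcal/mol; 2.8 kcal/mol or less is the move of eight gaps in ten; where the gap is called in the gas phase, in 26 pairs, the order holds in the conductor-like model of acetonitrile in 23, turns in none and is too close to call in 3; this pair is among those counted.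

As for a further pair of this class, take the gap in the gas phase as the estimate of the gap in the conductor-like model of acetonitrile, usually to within 2.8 kcal/mol; the barriers themselves move at least twice as far: 4.1 kcal/mol in the median against 1.1 kcal/mol; what is counted is what the change of medium does to a pair's gap, not the error of the continuum model.

Here the gap moves by 2.9 kcal/mol, which is beyond the allowance of 2.8 kcal/mol; and an order that cannot be called in the gas phase is called in the conductor-like model of acetonitrile: the lower barrier is the oxazol-2-yl member's.

How often such an estimate holds was counted on some computed cases of the class; for further cases it may hold less often.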